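Both reactions start from the same dipole, `C/[N+:7]([CH2-:5])=[CH:9]/C`. In it N7 bears a formal positive charge, C5 bears a formal negative charge, and C9 is double-bonded to N7. The cyanomethyl member pairs it with `C[C:3](C)=[CH:6]CC#N`, the nitro member with `C[C:3](C)=[CH:6][N+](=O)[O-]`. In each alkene C3 carries two methyl groups, while C6 carries one hydrogen and the group that varies. The varied group therefore stands on an atom that gains a bond. In the nitro member the nitrogen of the nitro group is bonded directly to C6, and in the cyanomethyl member one methylene carbon stands between C6 and the cyano group. The two reactions are drawn as `C/[N+:7]([CH2-:5])=[CH:9]/C.C[C:3](C)=[CH:6]CC#N>>C[N:7]1[CH2:5][C:3](C)(C)[C@H:6](CC#N)[C@H:9]1C` and `C/[N+:7]([CH2-:5])=[CH:9]/C.C[C:3](C)=[CH:6][N+](=O)[O-]>>C[N:7]1[CH2:5][C:3](C)(C)[C@@H:6]([N+](=O)[O-])[C@@H:9]1C`. In both, C9-C6 and C5-C3 form and a ring of five atoms closes. C9-N7 and C6-C3, drawn double, drop to a single bond.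

From these structures the forecaster reasoned that the cyanomethyl alkene would be a poor partner for the dipole. The forecaster reasoned that the saturated carbon would keep the cyano group out of conjugation with the double bond, and that the alkene should behave like an ordinary one. The forecaster expected the nitro group to pull the empty orbital of the alkene down and to spread the incoming negative charge onto its oxygens. It reasoned that the nitro member should have the lower barrier, and it guessed a size for the gap between the two.

Energies are given in electronic energy at ωB97M-V/def2-TZVP//B3LYP-D3(BJ)/def2-SVP in the gas phase and a barrier is counted from the separated molecules, unless something else is named. On the direction of the effect, the blind forecast that the nitro member would have the lower barrier holds: the barrier in electronic energy above the separated molecules at ωB97M-V/def2-TZVP//B3LYP-D3(BJ)/def2-SVP in the gas phase for the cyanomethyl member, 4.1 kcal/mol, is higher than that for the nitro member, -4.6 kcal/mol. The barrier in electronic energy above the separated molecules at ωB97M-V/def2-TZVP//B3LYP-D3(BJ)/def2-SVP in the gas phase of the nitro member lies 8.7 kcal/mol below that of the cyanomethyl member. As for the size of that difference, the blind forecast of 10.0 kcal/mol for the gap by which the nitro member would lie below the other, both barriers taken in electronic energy above the separated molecules at ωB97M-V/def2-TZVP//B3LYP-D3(BJ)/def2-SVP in the gas phase, came out 1.3 kcal/mol too large, which counts as a hit. Beside these figures, the barrier in electronic energy above the separated molecules at B3LYP-D3(BJ)/def2-SVP in the gas phase for the nitro member, -9.5 kcal/mol, is lower than that for the cyanomethyl member, 0.3 kcal/mol.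

Each transition state can now be taken bond by bond. The varied group stands on C6. The next bond to ask about is C9-C6. The bond orders are of Wiberg's kind, in the IAO basis, at B3LYP-D3(BJ)/def2-SVP. In the calculation, C9-C6 at the transition state of the cyanomethyl member, 2.46 Å, is shorter than that bond at the transition state of the nitro member, 2.71 Å. In terms of bond order, the share of its change in bond order that C9-C6 has made at the transition state of the cyanomethyl member, 25%, is larger than that at the transition state of the nitro member, 9%.

At the other end of the dipole stands C5-C3, on the carbon with the two methyl groups. C5-C3 at the transition state of the nitro member, 2.41 Å, is shorter than that bond at the transition state of the cyanomethyl member, 2.45 Å, and the share of its change in bond order that C5-C3 has made at the transition state of the cyanomethyl member, 27%, and that at the transition state of the nitro member, 23%, are about the same.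

Within the cyanomethyl member, C9-C6 at the transition state of the cyanomethyl member, 2.46 Å, and C5-C3, 2.45 Å, are about the same, and at the transition state of the cyanomethyl member, C5-C3 and C9-C6 are about equally far along. Within the nitro member, C9-C6 at the transition state of the nitro member, 2.71 Å, is longer than C5-C3, 2.41 Å. On the position along the path, the transition state is early in both members. At the end of the step, the reaction energy in electronic energy between the separate, relaxed molecules of the two sides at ωB97M-V/def2-TZVP//B3LYP-D3(BJ)/def2-SVP in the gas phase for the nitro member, -73.0 kcal/mol, is lower than that for the cyanomethyl member, -71.7 kcal/mol.

Does the C9-C6 distance at the transition state go along with the barrier here?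

In this pair the lower barrier in electronic energy above the separated molecules at ωB97M-V/def2-TZVP//B3LYP-D3(BJ)/def2-SVP in the gas phase goes with the longer C9-C6 distance at the transition state.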